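Take nothing on trust, and begin at the reactant end of the path, with the two molecules as drawn: `c1csc([C:2]#[N+:7][O-:8])c1` and `CN(C)[C:3]#[N:5]`. The nitrile oxide has a five-membered ring that holds a sulfur atom. On that ring stands C2, joined to N7 by a triple bond. N7 carries a formal positive charge; O8, bonded to N7, carries a formal negative one. The other molecule has a dimethylamino group on C3, and C3 is joined to N5 by a triple bond. In these two structures N5 has no bond to C2, and O8 has no bond to C3.

The product as drawn is `CN(C)[c:3]1[o:8][n:7][c:2](-c2cccs2)[n:5]1`. Its new ring, read round, runs C3, O8, N7, C2, N5. The sulfur ring stays on C2 and the dimethylamino group stays on C3. Check the labels with care: each end of the nitrile oxide unit, C2 and O8, takes one end of the cyano group, N5 and C3. C2-N5 forms and O8-C3 forms, so two bonds close the ring. N7 and O8 stay bonded to each other. C2-N7 and N5-C3, both triple as drawn in the reactants, are ring bonds in the product.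

The step drawn here, read from left to right, is a 1,3-dipolar cycloaddition of a nitrile oxide to a cyano group.

A sceptic wants the terms stated in plain view. What follows is electronic energy at B3LYP-D3(BJ)/def2-SVP in the gas phase, with each barrier counted from the complex of the two partners, wherever nothing else is named. Bond orders are Wiberg bond orders in the IAO basis.

How long are C2-N5 and O8-C3 at a point near the start of the stretch in which the bonds change? 3% into the stretch of the path in which the bonds change, the electronic energy at B3LYP-D3(BJ)/def2-SVP in the gas phase stands at 13.3 kcal/mol above the complex of the two partners; C2-N5 is 2.32 Å long (bond order 0.08), O8-C3 is 2.63 Å long (0.05).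

Two new bonds, C2-N5 and O8-C3, close one ring. Do they change together, or one after the other? Along the path O8-C3 lags behind C2-N5. At what point of the stretch does each of them reach half of its change? C2-N5 reaches half of its change at 42% of the stretch of the path in which the bonds change, and O8-C3 reaches half of its change at 65% of that stretch. The path has a single stage.

Now for the saddle point itself. Where does the transition state lie? The transition state lies at 27% of the stretch of the path in which the bonds change. How high does it stand? The climb comes out as a barrier of 18.2 kcal/mol at B3LYP-D3(BJ)/def2-SVP in the gas phase, in electronic energy, above the complex of the two partners. Beside it stands a barrier of 19.5 kcal/mol at ωB97M-V/def2-TZVP//B3LYP-D3(BJ)/def2-SVP in the gas phase, in electronic energy, above the complex of the two partners. And how long are C2-N5 and O8-C3 at that saddle point? 27% into the stretch of the path in which the bonds change, the electronic energy at B3LYP-D3(BJ)/def2-SVP in the gas phase stands at 18.2 kcal/mol above the complex of the two partners; C2-N5 is 2.02 Å long (bond order 0.32), O8-C3 is 2.38 Å long (0.17).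

The path goes on beyond the point at 27% of that stretch: the energy there is still 72.6 kcal/mol above the minimum at the product end of the path. Across the step, the calculation finds a reaction energy of -54.4 kcal/mol at B3LYP-D3(BJ)/def2-SVP in the gas phase, in electronic energy, between the minima at the two ends of the path.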